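`[C-:7]#[O+:5].CN(O)C(=O)[CH:2]=[CH2:6]`

Let us put the bond changes on the board. Two bonds have to be made: C2-C7 forms and C6-C7 forms. Nothing is broken outright. The partners are carbon monoxide, `[C-:7]#[O+:5]`, and the acrylamide-type alkene `CN(O)C(=O)[CH:2]=[CH2:6]`, and what we want at the end is `CN(O)C(=O)[CH:2]1[C:7](=[O:5])[CH2:6]1`.

We read the drawings slowly. C7 is the carbon of carbon monoxide and O5 is its oxygen. C2 and C6 are the two alkene carbons. C2 bears one hydrogen and the amide carbonyl group, whose nitrogen holds a methyl group and a hydroxyl group. C6 is the methylene end. In the product C7 is joined to both alkene carbons, so a ring of three atoms closes, made of C2, C7 and C6. Within that ring C2-C6 drops to a single bond. O5 stays on C7 as the oxygen of a ring ketone, where the drawing shows a double bond in place of the triple one.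

The reacting atoms at the transition state make up that same ring of three. One carbon atom has to find two partners, and the two partners are unlike in what they carry.

That leaves us with questions. How high is the climb? Where on the path does the transition state lie? How far has each of the two new bonds come when we reach it? And does the whole change run in a single sweep?

We need conventions for what we are going to write down: bond orders are Wiberg bond orders in the IAO basis and charges are IAO charges. For the heights, energies are given in electronic energy at B3LYP-D3(BJ)/def2-SVP in the gas phase, unless something else is named, and a barrier is counted from the complex of the two partners.

Now we walk from the reactant end. At our opening stop the thing to look at is how C7 stands relative to each alkene carbon, and the calculation gives this much: 24% into the stretch of the path in which the bonds change, the electronic energy at B3LYP-D3(BJ)/def2-SVP in the gas phase stands at 17.2 kcal/mol above the complex of the two partners; C2-C7 is 2.15 Å long (bond order 0.16), C6-C7 is 2.73 Å long (0.13).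

Next we keep our eyes on the same two distances and on the energy, and we move on toward the product end. The calculation finds that 75% into the stretch of the path in which the bonds change, the electronic energy at B3LYP-D3(BJ)/def2-SVP in the gas phase stands at 48.9 kcal/mol above the complex of the two partners; C2-C7 is 1.48 Å long (bond order 0.99), C6-C7 is 2.15 Å long (0.56).

Where is the top? According to the calculation, the transition state lies at 76% of the stretch of the path in which the bonds change. On its character, judged by how far the bond changes have come, the transition state is late. For the two new bonds there, the calculation finds that at the transition state, C6-C7 is less advanced than C2-C7.

As for the sweep, the calculation finds that along the path the bonds change in one stage.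

That brings us to the height itself. For the path we have just walked the calculation gives a 48.9 kcal/mol barrier in electronic energy above the complex of the two partners at B3LYP-D3(BJ)/def2-SVP in the gas phase. Beside it on the board we write what the calculation gives on the same geometry, a 57.2 kcal/mol barrier in electronic energy above the complex of the two partners at ωB97M-V/def2-TZVP//B3LYP-D3(BJ)/def2-SVP in the gas phase.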